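What happens to the bonds in the step `C/[C:5](c1cccc([N+](=O)[O-])c1)=[S+:9]\[O-:3].FC(F)(F)[C:8]#[C:6]C(F)(F)F>>C[C@@:5]1(c2cccc([N+](=O)[O-])c2)[S:9][O:3][C:6](C(F)(F)F)=[C:8]1C(F)(F)F`, and how high is its barrier?

At the saddle point the reacting atoms form a ring of five atoms, and every bond change of the step lies inside it: C5, S9 and O3 belong to the sulfur-bearing partner, C6 and C8 to the triple-bonded one.

Take the partners in turn. In `C/[C:5](=[S+:9]\[O-:3])c1cccc([N+](=O)[O-])c1`, C5 bears a methyl group and a nitrophenyl ring and is double-bonded to S9. S9 carries a formal positive charge and is single-bonded to O3, which carries a formal negative charge. The three atoms make an open chain with C5 and O3 at its ends. The nitro group stands on the aromatic ring, outside that chain, and no bond in it changes. In `FC(F)(F)[C:8]#[C:6]C(F)(F)F`, C8 and C6 are joined by a triple bond, and each bears one trifluoromethyl group. Both triple-bond carbons carry the same group, so this pair of partners gives one ring constitution.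

The ends of the chain now meet the ends of the triple bond. C5-C8 forms and O3-C6 forms: these are the two new bonds, and they close the ring in the same step. C5-S9 drops to a single bond, and C8-C6 drops to a double bond. S9-O3 is drawn as a single bond on both sides.

The product `C[C@@:5]1(c2cccc([N+](=O)[O-])c2)[S:9][O:3][C:6](C(F)(F)F)=[C:8]1C(F)(F)F` is a five-membered ring, read round as C5, S9, O3, C6, C8. C5 is a ring carbon with four different substituents: the methyl group, the nitrophenyl ring, S9 and C8. C6 and C8 each keep their trifluoromethyl group, and the formal charges on S9 and O3 are gone.

Energies are electronic, at B3LYP-D3(BJ)/def2-SVP; the barrier is counted from the complex of the two partners; each number in a solvent rests on single points at the gas-phase geometries and is set against the gas phase; 0.5 kcal/mol or less counts as about the same. The calculation finds for this step a barrier of 14.2 kcal/mol in the gas phase. The conductor-like model raises the barrier by 0.1 kcal/mol in acetonitrile and leaves it unchanged to the tenth of a kcal/mol in toluene: both count as about the same as in the gas phase. SMD lowers the barrier by 0.3 kcal/mol in acetonitrile and leaves it unchanged to the tenth of a kcal/mol in toluene: both count as about the same as in the gas phase. For each solvent the two continuum models, the conductor-like one and SMD, give barriers within 0.5 kcal/mol of each other. The charges are IAO charges. The labelled atoms are C5, the carbon bearing the methyl group and the nitrophenyl ring, S9, O3, and the triple-bond carbons C6 and C8; at them C5-C8 and O3-C6 form, C5-S9 drops to a single bond, and C8-C6 drops to a double bond. Signs aside, the labelled atoms bear 0.27 e less charge at the transition state than at the reactant end of the path. Of every 100 steps computed alike whose labelled atoms bear over 0.10 e less charge, signs aside, at the transition state, acetonitrile in the conductor-like model lowers the barrier in 31, leaves it about the same in 35 and raises it in 34: this step is one of the 35 with about the same barrier; in SMD acetonitrile leaves this step's barrier about the same.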